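How far does the barrier of this step differ from one level of theory to another?

Let us begin with what the drawing offers: `Clc1ccc([C:2]#[N+:4][S-:5])cc1.CC(C)(C)[C:9]#[CH:1]>>CC(C)(C)[c:9]1[s:5][n:4][c:2](-c2ccc(Cl)cc2)[cH:1]1`. On the nitrile sulfide, C2 carries a para-chlorophenyl ring and is joined to N4, which in turn carries S5. N4 bears a formal positive charge and S5 a formal negative charge. On the alkyne, C9 carries a tert-butyl group, while C1 carries a hydrogen. Reading across to the product, the carbon with the aryl ring is now bonded to the carbon with the hydrogen, and the carbon with the tert-butyl group is bonded to sulfur. Two bonds form, C2-C1 and S5-C9. The product holds a five-membered ring.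

As drawn, from left to right, this step is a 1,3-dipolar cycloaddition of a nitrile sulfide to an alkyne.

The saddle point of this step and the minima on both sides of it were optimised at B3LYP-D3(BJ)/def2-SVP. Every other level here is a single point on those geometries. That leaves three plain questions. What does going to each other level do to the barrier? How high is the barrier at each level? And what is the reaction energy at each of them?

Energies are given in electronic energy at B3LYP-D3(BJ)/def2-SVP in the gas phase, unless something else is named, and a barrier is counted from the separated molecules.

Take the shifts before the barriers. Begin with a change of basis set alone: set against B3LYP-D3(BJ)/def2-SVP, B3LYP-D3(BJ)/6-31G(d)//B3LYP-D3(BJ)/def2-SVP moves the barrier, counted from the separated molecules, by 0.1 kcal/mol, which counts as about the same, both in electronic energy in the gas phase. Now stay on that basis set and take another functional: set against B3LYP-D3(BJ)/def2-SVP, M06-2X/6-31G(d)//B3LYP-D3(BJ)/def2-SVP raises the barrier, counted from the separated molecules, by 4.3 kcal/mol, both in electronic energy in the gas phase. Then return to the basis set of the optimisation and take a third functional: set against B3LYP-D3(BJ)/def2-SVP, ωB97X-D/def2-SVP//B3LYP-D3(BJ)/def2-SVP raises the barrier, counted from the separated molecules, by 4.2 kcal/mol, both in electronic energy in the gas phase.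

With the shifts in hand, we can turn to the barriers themselves, in the same order of levels: with the saddle point and the minima on both sides kept as optimised at B3LYP-D3(BJ)/def2-SVP, the barrier in electronic energy above the separated molecules in the gas phase comes to 6.4 kcal/mol at B3LYP-D3(BJ)/def2-SVP, 6.3 kcal/mol at B3LYP-D3(BJ)/6-31G(d), 10.7 kcal/mol at M06-2X/6-31G(d) and 10.6 kcal/mol at ωB97X-D/def2-SVP.

Now the reaction energies, again in that order. We start with a -81.4 kcal/mol reaction energy in electronic energy between the separate, relaxed molecules of the two sides at B3LYP-D3(BJ)/def2-SVP in the gas phase. Next in line stands a -81.9 kcal/mol reaction energy in electronic energy between the separate, relaxed molecules of the two sides at B3LYP-D3(BJ)/6-31G(d)//B3LYP-D3(BJ)/def2-SVP in the gas phase. Then the calculation gives a -83.8 kcal/mol reaction energy in electronic energy between the separate, relaxed molecules of the two sides at M06-2X/6-31G(d)//B3LYP-D3(BJ)/def2-SVP in the gas phase. The series closes with a -87.9 kcal/mol reaction energy in electronic energy between the separate, relaxed molecules of the two sides at ωB97X-D/def2-SVP//B3LYP-D3(BJ)/def2-SVP in the gas phase.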